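Look at `COC(=O)c1ccc([C:3](=O)[O:6]/[CH:9]=[CH:4]\[C:2](C)=[O:5])cc1>>COC(=O)c1ccc([C:3](=O)[O:5]/[C:2](C)=[CH:4]\[CH:9]=[O:6])cc1` for the bonds to make and break: O5-C3 is the one to make, O6-C3 the one to break. The step drawn here, read from left to right, is a 1,5-shift of an acyl group between the two oxygens of an enol ester of a 1,3-dicarbonyl compound.

As a bench chemist, I start by sorting out the molecule on the left. It is a single neutral compound with two ester groups para to each other on a benzene ring. One is a methyl ester, and none of its atoms carries a label. The other is the reacting one. Its carbonyl carbon, C3, stands directly on the benzene ring, carries a doubly bonded oxygen with no label, and has O6 as its single-bonded oxygen. O6 is joined to C9, a carbon with one hydrogen, and C9 is double-bonded to C4, which also carries one hydrogen. C4 is single-bonded to C2, the carbonyl carbon of a methyl ketone: C2 carries a methyl group and is double-bonded to O5. That gives a chain of five atoms, O6, C9, C4, C2 and O5, with an oxygen at each end and C3 attached to O6.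

Four further bonds change along that chain, and none of them is a bond to C3. C2-C4 rises to a double bond. C9-O6 rises to a double bond. O5-C2 drops to a single bond. C4-C9 drops to a single bond.

The product is new in two places. O5 now bears the acyl group through C3, which keeps its benzene ring and its doubly bonded oxygen, and C2 is an enol carbon carrying the methyl group. C9, with its hydrogen, is now an aldehyde carbon with O6 as its carbonyl oxygen.

In this class one molecule passes through the saddle point; level, geometries and harmonic frequencies: B3LYP-D3(BJ)/def2-SVP, gas phase; both barriers count from the reactant at its lowest located minimum. Zero-point energy is what a molecule's vibrations keep at absolute zero; a barrier takes in its change from starting point to saddle point. In electronic energy 18.9 kcal/mol, with zero-point energy 17.8 kcal/mol: this reaction's correction comes to -1.1 kcal/mol. Over 213 counted reactions of the class: a median of -0.5 kcal/mol, -0.9 kcal/mol to -0.3 kcal/mol for four in five. What to try on a further reaction of the class: take off 0.5 kcal/mol, allow a margin of 0.4 kcal/mol; at least four cases in five stayed inside that. For this reaction the median correction gives 18.4 kcal/mol, the computed barrier 17.8 kcal/mol: a gap of 0.6 kcal/mol, outside the margin.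

How often such an estimate holds was counted on some computed cases of the class; for further cases it may hold less often.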